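I begin with the ring of six atoms in which the bonds change, drawn here for the (methoxycarbonyl)methyl member: `COC(=O)C[N+:8](=[CH2:1])[B-:7](F)(F)[CH2:9]/[CH:4]=[CH:5]/C>>COC(=O)C[N:8]([CH2:1][C@H:5](C)[CH:4]=[CH2:9])[B:7](F)F`. I walk round it: C1 to N8, N8 to B7, B7 to C9, C9 to C4, C4 to C5. C5-C1 forms and closes that ring. C9-B7 breaks. C4-C9 rises to a double bond. C5-C4 drops to a single bond. N8-C1 drops to a single bond as well. In the reactant N8 carries a formal plus charge and B7 a formal minus charge. In the product neither atom carries one. B7 ends with N8 and two fluorines as its neighbours.

The isopropyl member starts from `[CH2:1]=[N+:8](C(C)C)[B-:7](F)(F)[CH2:9]/[CH:4]=[CH:5]/C`. I compare the two drawings. One group differs. It stands on N8: (methoxycarbonyl)methyl in one member, isopropyl in the other. N8 keeps its three neighbours through the step. C1 takes on the new bond and B7 gives one up, and N8 stands right next to both.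

What does this swap do to the barrier? Which of the two bonds at the transition state differs between the members, if either does? How evenly do the bonds change in each? Where does each step end?

I take the energy question now, and I fix the terms for it: unless something else is named, an energy here is an electronic energy at ωB97M-V/def2-TZVP on geometries from B3LYP-D3(BJ)/def2-SVP in the gas phase and a barrier is counted from the reactant at its lowest located minimum. Now the barrier itself. Going from the isopropyl member to the (methoxycarbonyl)methyl member lowers the barrier in electronic energy above the reactant at its lowest located minimum at ωB97M-V/def2-TZVP//B3LYP-D3(BJ)/def2-SVP in the gas phase by 2.5 kcal/mol, from 18.7 kcal/mol to 16.2 kcal/mol.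

On to the saddle points. Each member has its ring of six atoms in a boat. I will speak of how far bonds have come, and for that the bond orders are of Wiberg's kind, in the IAO basis, at B3LYP-D3(BJ)/def2-SVP. B7 is bonded to N8, the atom that carries the varied group. C9-B7 is the bond I take up now. How long is it at each saddle point? C9-B7 at the transition state of the (methoxycarbonyl)methyl member, 1.90 Å, is shorter than that bond at the transition state of the isopropyl member, 1.97 Å. Now C5-C1, the bond that forms, and the progress of both bonds. The two members are about the same in the C5-C1 distance and the mean share of their change in bond order that the two forming and breaking bonds have made, all at the transition state.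

I turn to how evenly the bonds change. The synchronicity at the transition state of the isopropyl member, 0.99, is larger than that at the transition state of the (methoxycarbonyl)methyl member, 0.93. For the isopropyl member I can say where its two bonds stand: C9-B7 and C5-C1 are about equally far along at the transition state of the isopropyl member. Where does the saddle point sit on the path? The transition state is central in both members. Where does each step end? The reaction energy in electronic energy between the reactant and the product, each at its lowest located minimum at ωB97M-V/def2-TZVP//B3LYP-D3(BJ)/def2-SVP in the gas phase for the (methoxycarbonyl)methyl member, -25.8 kcal/mol, is lower than that for the isopropyl member, -23.0 kcal/mol.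

One more pair of barriers belongs here. The barrier in electronic energy above the reactant at its lowest located minimum at B3LYP-D3(BJ)/def2-SVP in the gas phase for the isopropyl member, 14.1 kcal/mol, is higher than that for the (methoxycarbonyl)methyl member, 12.1 kcal/mol.

Does the barrier go along with the C9-B7 distance at the transition state in this pair?

In this pair the lower barrier in electronic energy above the reactant at its lowest located minimum at ωB97M-V/def2-TZVP//B3LYP-D3(BJ)/def2-SVP in the gas phase goes with the shorter C9-B7 distance at the transition state.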